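I write the step down: `CO/[CH:5]=[CH:1]/[CH:9]=[CH:7]/C.NC(=O)[CH:3]=[CH2:6]>>CO[C@H:5]1[CH:1]=[CH:9][C@@H:7](C)[C@@H:3](C(N)=O)[CH2:6]1`.

The forecaster thought of the groups on the four-carbon chain before anything else. It reasoned that the methoxy group on C5 and the methyl group on C7 would both donate electrons to the chain. The amide on C3 should withdraw electrons and leave C6 as the more electrophilic carbon. The forecaster judged that the methoxy group would make C7 the most nucleophilic end of the chain. With C7 meeting C3 and C5 meeting C6, the best donor site and the best acceptor site would stay unjoined. The forecaster concluded that the electronic match would be only partial. The barrier should pay for that mismatch.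

Then came the two new bonds. The forecaster reasoned that unequal substitution would make them unequal too. C7-C3 would link two substituted carbons and should stay the longer one. C5-C6 would link the methoxy-bearing carbon to a bare methylene and should be the shorter, more advanced one. The forecaster argued that a strongly exothermic reaction between an electron-rich and an electron-poor molecule would have an early transition state. Both forming bonds should still be long there.

I set the forecast aside now and go back to the drawing. The step drawn here, read from left to right, is a Diels-Alder reaction. Partner A is `C/[CH:7]=[CH:9]/[CH:1]=[CH:5]/OC`, which bears C1, C5, C7 and C9, and partner B is `[CH2:6]=[CH:3]C(N)=O`, which bears C3 and C6.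

I read the atoms one by one. C7-C3 and C5-C6 are the new bonds. C9-C1 rises to a double bond. C1-C5, C7-C9 and C3-C6 each drop to a single bond. The carbons C5, C1, C9, C7, C3 and C6 make up a six-membered ring in the product. That settles the connectivity, and I move on.

Next I want the shape of the path. The path has a single stage. At its saddle point the reacting atoms form a ring of six atoms, and the arrangement is endo, with the amide carbonyl group s-cis to the C3-C6 double bond.

I take the lengths there, one bond at a time. The optimised structure has C7-C3 at 2.28 Å at the transition state. The forecast of 2.38 Å for C7-C3 proved 0.10 Å too long, which counts as a hit. The other new bond shows C5-C6 at 2.12 Å. The forecast of 2.18 Å for C5-C6 proved 0.06 Å too long, which counts as a hit. I put the pair side by side. C7-C3 at the transition state, 2.28 Å, is longer than C5-C6, 2.12 Å. The finished ring has C7-C3 at 1.56 Å at the product end of the path and C5-C6 at 1.56 Å.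

Lengths are only one measure, so I add a second. Bond orders are Wiberg bond orders in the IAO basis and charges are IAO charges, at B3LYP-D3(BJ)/def2-SVP. At the saddle point the forming bonds carry a bond order of 0.33 for C7-C3 at the transition state and a bond order of 0.42 for C5-C6. C7-C3 has made 35% of its change in bond order, and C5-C6 has made 43% of its change in bond order. The two forming bonds have made 39% of their change in bond order on average. The blind forecast that the transition state would be early holds: the transition state is early.

Now I turn to the energies. Unless something else is named, an energy here is an electronic energy at B3LYP-D3(BJ)/def2-TZVP on geometries from B3LYP-D3(BJ)/def2-SVP in the gas phase and a barrier is counted from the separated molecules. I split the cost of reaching the saddle point by partner. The 22.5 kcal/mol of electronic energy to distort partner A, the 11.0 kcal/mol of electronic energy to distort partner B and the electronic interaction energy of -21.4 kcal/mol between them add up to the barrier of 12.1 kcal/mol in electronic energy above the separated molecules at B3LYP-D3(BJ)/def2-SVP in the gas phase. The electronic distortion energy of partner B at B3LYP-D3(BJ)/def2-SVP in the gas phase, 11.0 kcal/mol, is smaller than that of partner A, 22.5 kcal/mol.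

I check the two ends of the step. Between the open molecules and the ring the calculation gives a reaction energy of -31.0 kcal/mol in electronic energy between the separate, relaxed molecules of the two sides at B3LYP-D3(BJ)/def2-TZVP//B3LYP-D3(BJ)/def2-SVP in the gas phase.

Last comes the height of the pass. On the geometries optimised at B3LYP-D3(BJ)/def2-SVP, the saddle point's and those of the minima on both sides, the barrier in electronic energy above the separated molecules in the gas phase comes to 12.1 kcal/mol at B3LYP-D3(BJ)/def2-SVP, 24.4 kcal/mol at B3LYP/6-31G(d), 14.1 kcal/mol at M06-2X/6-31G(d), 15.9 kcal/mol at ωB97X-D/def2-SVP and 16.7 kcal/mol at B3LYP-D3(BJ)/def2-TZVP. The blind forecast of 17.0 kcal/mol for the barrier in electronic energy above the separated molecules at B3LYP-D3(BJ)/def2-TZVP//B3LYP-D3(BJ)/def2-SVP in the gas phase proved 0.3 kcal/mol too high, which counts as a hit. On the same geometries the more reliable ωB97M-V/def2-TZVP gives this step a barrier of 18.6 kcal/mol and a reaction energy of -40.2 kcal/mol.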